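In `N#Cc1ccc([C:6]2=[CH:7][CH2:9][CH:10]=[CH:11][CH2:8]2)cc1>>N#Cc1ccc(-[c:6]2[cH:7][cH:9][cH:10][cH:11][cH:8]2)cc1.[H][H]` one bond has to be made, H9-H8, and two have to be broken, H9-C9 and C8-H8. As drawn, from left to right, this step is a loss of dihydrogen from a cyclohexa-1,4-diene to an arene.

Which molecule carries these atoms? The reactant `N#Cc1ccc([C:6]2=[CH:7][CH2:9][CH:10]=[CH:11][CH2:8]2)cc1` is one neutral molecule with two carbon rings, each of six atoms, joined by one single bond. One ring is a benzene ring with a cyano group on the carbon opposite that link. The other is the diene ring, whose atoms run C6, C7, C9, C10, C11, C8 and back to C6.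

What sits on each atom of the diene ring? C6 bears the cyanophenyl ring and no hydrogen. C7, C10 and C11 bear one hydrogen each. C9 and C8 are the two methylene carbons: C9 bears H9 and a further hydrogen, and C8 bears H8 and a further hydrogen. The drawn double bonds are C7-C6 and C11-C10.

Where do the two departing hydrogens stand? C9 and C8 face each other across the ring, with two ring atoms between them along either path: C7 and C6 on one side, C10 and C11 on the other. H9 and H8 stand on carbons that share no bond.

What happens to the carbon skeleton? No carbon-carbon bond forms or breaks, and the six ring atoms remain linked in the same order. C9-C7, C9-C10, C6-C8 and C8-C11, single in the diene, gain double-bond character, while C7-C6 and C11-C10 give up double-bond character.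

What is new in the products? The product `N#Cc1ccc(-[c:6]2[cH:7][cH:9][cH:10][cH:11][cH:8]2)cc1` holds a new arene ring, with C9 and C8 bearing one hydrogen each, and H9 and H8 now make up the molecule `[H][H]`.

B3LYP-D3(BJ)/def2-SVP, gas phase, for energies, geometries and harmonic frequencies alike; in this class one molecule passes through the saddle point, and both barriers count from the reactant at its lowest located minimum. Vibrations keep half a quantum each even at absolute zero: the zero-point energy; its change on the way to the saddle point goes into the barrier. This reaction's barrier: 46.3 kcal/mol in electronic energy, 41.7 kcal/mol with zero-point energy; the correction is -4.6 kcal/mol. Over 74 counted reactions of the class: a median of -4.6 kcal/mol, -5.0 kcal/mol to -4.4 kcal/mol for four in five. Taking 4.6 kcal/mol off the electronic barrier of each of these reactions gave the one with zero-point energy to within 0.4 kcal/mol in at least four cases in five: the margin to keep. Here: 46.3 kcal/mol less 4.6 kcal/mol leaves 41.7 kcal/mol, against 41.7 kcal/mol computed: 0.0 kcal/mol apart, inside the margin.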